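Take the drawing you sent: `CC1CCN(C[C@H]2Cc3ccccc3[C:4]2=[O:3])CC1.[IrH+:7]<-1<-2<-3<-4<-5([O:1]CC[NH:6]5C)<-[cH]5[cH]1[cH]4[cH]3[cH-]25>>CC1CCN(C[C@H]2Cc3ccccc3[C@H:4]2[OH:3])CC1.[Ir+:7]<-1<-2<-3<-45([N:6](C)CC[O:1]5)<-[cH]5[cH]1[cH-]4[cH]2[cH]35`. The neural network potential OrbMol v2 supplied the geometries and energies. Start at the methyl on the six-membered nitrogen ring. That nitrogen carries a methylene link to a five-membered ring, which is fused to a benzene ring and holds the ketone carbon C4, bonded to O3. At the start and at the end the two drawn molecules form a single complex. Arrows mark ligand atoms that lend electrons to the metal, and arrows from neighbouring carbons stand together for one side-on hold. Walk on to the partner and you reach Ir7, which carries H7, O1 and N6, with a methyl and H6 on N6 and an ethylene bridge joining N6 to O1. The ligands of Ir7 at the start include cyclopentadienyl and an amino alkoxide. The whole is neutral, as the charges drawn on the metal and on its ring cancel. What does the metal partner do to that ketone? The step is a transfer of two hydrogens, one from iridium and one from nitrogen, to a carbonyl group. As drawn, C4-H7 and O3-H6 form while Ir7-H7 and N6-H6 break. The aromatic ring on C4 faces the ring ligand of Ir7, and the opposite arrangement was not computed.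

The forecaster saw the structures, the type of step, the method and a remark on the start, but no number. The forecaster took the start for an electron-rich hydride with no open site, with the ring ligand and O1 pushing density onto Ir7, which left H7 hydridic while coordination made H6 acidic. It pictured O3 held first by a hydrogen bond to H6, then a concerted delivery in which H7 led and H6 lagged. It judged C4 a conjugated aryl ketone carbon, less electrophilic than a simple one, with the aminomethyl arm next door adding some crowding that an edge contact between the aromatic ring and the ring ligand partly offset. With the hydrogen bond already in place at the start, it looked for a modest barrier. It saw the product as an amido complex with an open site, partly rescued by donation from N6 and O1, and reckoned the new bonds almost paid for the old ones, with the lost conjugation leaving the step mildly uphill. From that it placed the saddle point slightly late, with C4-H7 still long and Ir7-H7 stretched only a little.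

Now the calculation, starting with the hydride on its way from Ir7 to C4. In the reactant form Ir7-H7 is 1.59 Å, at the transition state 1.84 Å. At the transition state C4-H7 is 1.23 Å, in the product form 1.10 Å. The angle Ir7-H7-C4 is 148° at the saddle. Then take the proton on its way from N6 to O3. N6-H6 goes from 1.02 Å in the reactant form to 1.25 Å at the transition state. In the product form O3-H6 is 0.97 Å. At the saddle point the angle N6-H6-O3 comes to 166°. At the saddle point the hydride lies nearer to carbon than to the metal but still bridges both, and the proton is on the move. No length is given for O3-H6 at the saddle, where the method is less sure. The guess for C4-H7 in the transition structure, 1.58 Å, lay 0.35 Å too long, and on Ir7-H7 in the transition state the forecaster gave 1.72 Å, which is 0.12 Å too short. The carbonyl carbon ends as an alcohol carbon: in the reactant form O3-C4 is 1.22 Å, at the transition state 1.33 Å, in the product form 1.42 Å. The chelate stays on Ir7 throughout: at the saddle point Ir7-N6 reads 2.08 Å; it is 2.13 Å in the reactant form and 1.91 Å in the product form, and Ir7-O1 moves from 2.06 Å through 2.00 Å at the transition state to 1.98 Å.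

OrbMol v2 aims to copy ωB97M-V/def2-TZVPD; a small network trained at that level on like steps corrected its electronic energies. The energies give the cost of all this. The zero is the first minimum, in gas-phase electronic energy. The ketone and Ir7 together face a 25.6 kcal/mol barrier. A single arrangement and conformer of the partners was followed, and a lower one may exist. Counted from the start, the final form is 11.2 kcal/mol higher. The remaining steps of the cycle were not computed. Zero-point energy is missing from the electronic energies, while a hydrogen moves in this step. For the barrier the forecast was 11.0 kcal/mol, 14.6 kcal/mol too low. For the end minus the start the forecast was 5.0 kcal/mol, 6.2 kcal/mol too low.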